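`C/[CH:7]=[CH:4]/[CH:6]=[CH2:9].O=C/[CH:1]=[CH:8]/Cl`

Notes to self on this cycloaddition. Bonds that have to be made: C9-C8 forms and C7-C1 forms. Those are the two new bonds between the diene `[CH2:9]=[CH:6]/[CH:4]=[CH:7]/C` and its partner `O=C/[CH:1]=[CH:8]/Cl`. Inside the diene, C9-C6 drops to a single bond and C4-C7 drops to a single bond, while C6-C4 rises to a double bond. In the chloro aldehyde, C8-C1 drops to a single bond. With labels the whole thing is `C/[CH:7]=[CH:4]/[CH:6]=[CH2:9].O=C/[CH:1]=[CH:8]/Cl>>C[C@@H:7]1[CH:4]=[CH:6][CH2:9][C@@H:8](Cl)[C@@H:1]1C=O`.

Reading the drawn structures: C7 carries the methyl group and C9 is the methylene end of the diene. C1 carries the aldehyde group and C8 carries the chlorine. So in the product `C[C@@H]1C=CC[C@@H](Cl)[C@@H]1C=O` the methyl-bearing carbon is joined to the aldehyde-bearing carbon, and the methylene carbon is joined to the chlorine-bearing carbon. At the saddle point the reacting atoms form a ring of six atoms, with the diene s-cis and the approach endo.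

The saddle point and the minima on both sides were optimised at B3LYP-D3(BJ)/def2-SVP in the gas phase. The other levels are single points on those geometries. Questions I want answered for later: how high is the barrier at the geometry's own level, what does each of the other levels give for it, and by how much does each one differ?

Convention for everything below: barriers are counted from the separated molecules; unless something else is named they are given in electronic energy, in the gas phase, at B3LYP-D3(BJ)/def2-SVP.

At the geometry's own level the optimised structures give a barrier of 9.8 kcal/mol in electronic energy above the separated molecules at B3LYP-D3(BJ)/def2-SVP in the gas phase. The second level in my order of names yields a barrier of 20.8 kcal/mol in electronic energy above the separated molecules at B3LYP/def2-SVP//B3LYP-D3(BJ)/def2-SVP in the gas phase. Next in that order comes a barrier of 12.1 kcal/mol in electronic energy above the separated molecules at M06-2X/6-31G(d)//B3LYP-D3(BJ)/def2-SVP in the gas phase. The fourth entry is a barrier of 8.0 kcal/mol in electronic energy above the separated molecules at PBE0-D3(BJ)/def2-SVP//B3LYP-D3(BJ)/def2-SVP in the gas phase.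

Now the reaction energies, same order. For the geometry's own level I have a reaction energy in electronic energy between the separate, relaxed molecules of the two sides at B3LYP-D3(BJ)/def2-SVP in the gas phase that comes to -42.4 kcal/mol. The second level has a reaction energy in electronic energy between the separate, relaxed molecules of the two sides at B3LYP/def2-SVP//B3LYP-D3(BJ)/def2-SVP in the gas phase that comes to -31.9 kcal/mol. The third entry is a reaction energy in electronic energy between the separate, relaxed molecules of the two sides at M06-2X/6-31G(d)//B3LYP-D3(BJ)/def2-SVP in the gas phase that comes to -48.9 kcal/mol. The fourth is a reaction energy in electronic energy between the separate, relaxed molecules of the two sides at PBE0-D3(BJ)/def2-SVP//B3LYP-D3(BJ)/def2-SVP in the gas phase that comes to -52.1 kcal/mol.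

Then the shifts of the barrier against the geometry's own level, again in that order. Going from B3LYP-D3(BJ)/def2-SVP to B3LYP/def2-SVP//B3LYP-D3(BJ)/def2-SVP, in electronic energy in the gas phase, raises the barrier, counted from the separated molecules, by 11.0 kcal/mol. Going from B3LYP-D3(BJ)/def2-SVP to M06-2X/6-31G(d)//B3LYP-D3(BJ)/def2-SVP, in electronic energy in the gas phase, raises the barrier, counted from the separated molecules, by 2.3 kcal/mol. Going from B3LYP-D3(BJ)/def2-SVP to PBE0-D3(BJ)/def2-SVP//B3LYP-D3(BJ)/def2-SVP, in electronic energy in the gas phase, lowers the barrier, counted from the separated molecules, by 1.8 kcal/mol.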